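As drawn, the five-membered ring of `Br[c:6]1[cH:2][cH:5]o[cH:1]1` carries bromine on C6, next to the ring carbon C1, while C1 and C5 both flank the ring oxygen. In `C/[CH:4]=[CH:7]/C#N` the alkene carbon C4 bears a methyl group and C7 bears the cyano group. Two bonds form, C5-C7 and C1-C4, and the reacting atoms make a ring of six atoms at the exo transition state. In the product `C[C@H:4]1[C@H:7](C#N)[C@H:5]2[CH:2]=[C:6](Br)[C@@H:1]1O2` the oxygen bridges C1 and C5, and C2-C6 rises to a double bond, while C4-C7, C1-C6 and C2-C5 drop to single bonds.

The forecaster reasoned that the furan ring would give up its cyclic stabilisation on the way to a bicyclic ether. It reasoned that the energy released should therefore stay limited. The cyano group was expected to help the bonding by lowering the acceptor orbital of the alkene. The methyl group was expected to work against this and to add to the climb. The forecaster thought that the bromine would matter only marginally for either quantity.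

Before any energy is quoted its convention must be fixed: what follows is electronic energy at ωB97M-V/def2-TZVP on geometries from B3LYP-D3(BJ)/def2-SVP in the gas phase wherever nothing else is named, with each barrier counted from the separated molecules. For this saddle point the calculation gives a barrier in electronic energy above the separated molecules at ωB97M-V/def2-TZVP//B3LYP-D3(BJ)/def2-SVP in the gas phase that comes to 21.1 kcal/mol. The blind forecast of 24.0 kcal/mol for the barrier in electronic energy above the separated molecules at ωB97M-V/def2-TZVP//B3LYP-D3(BJ)/def2-SVP in the gas phase lies 2.9 kcal/mol over the calculated value. The product side is described by a -14.1 kcal/mol reaction energy in electronic energy between the separate, relaxed molecules of the two sides at ωB97M-V/def2-TZVP//B3LYP-D3(BJ)/def2-SVP in the gas phase. On the balance between the two sides, the blind forecast of -13.0 kcal/mol for the reaction energy in electronic energy between the separate, relaxed molecules of the two sides at ωB97M-V/def2-TZVP//B3LYP-D3(BJ)/def2-SVP in the gas phase lies 1.1 kcal/mol over the calculated value and counts as a hit.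

The same saddle point can be quoted in other kinds of energy. With the vibrational ground level included, one obtains a barrier in electronic energy with zero-point energy above the separated molecules at ωB97M-V/def2-TZVP//B3LYP-D3(BJ)/def2-SVP in the gas phase that comes to 22.6 kcal/mol. Next comes a barrier in enthalpy above the separated molecules at ωB97M-V/def2-TZVP//B3LYP-D3(BJ)/def2-SVP in the gas phase that comes to 21.8 kcal/mol. The step to free energy yields a barrier in free energy (harmonic, 1 atm) above the separated molecules at ωB97M-V/def2-TZVP//B3LYP-D3(BJ)/def2-SVP in the gas phase that comes to 35.9 kcal/mol. In the treatment of low modes after Grimme, the entropy of each vibration lies between that of a harmonic oscillator and that of a free rotor, closer to the rotor the softer the vibration, while zero-point energy and enthalpy stay harmonic. Treated in this way, the saddle point has a barrier in free energy (low modes after Grimme, 1 atm) above the separated molecules at ωB97M-V/def2-TZVP//B3LYP-D3(BJ)/def2-SVP in the gas phase that comes to 36.3 kcal/mol. Changing the standard state leaves a barrier in free energy (harmonic, 1 M) above the separated molecules at ωB97M-V/def2-TZVP//B3LYP-D3(BJ)/def2-SVP in the gas phase that comes to 34.0 kcal/mol.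

The level of theory is the next variable: on the geometries optimised at B3LYP-D3(BJ)/def2-SVP, the saddle point's and those of the minima on both sides, the barrier in electronic energy above the separated molecules in the gas phase comes to 17.5 kcal/mol at B3LYP-D3(BJ)/def2-SVP, 26.5 kcal/mol at B3LYP/6-31G(d), 16.9 kcal/mol at B3LYP-D3(BJ)/6-31G(d) and 21.1 kcal/mol at ωB97M-V/def2-TZVP. Against the level of the geometry itself, set against B3LYP-D3(BJ)/def2-SVP, B3LYP/6-31G(d)//B3LYP-D3(BJ)/def2-SVP raises the barrier, counted from the separated molecules, by 8.9 kcal/mol, both in electronic energy in the gas phase. For the second alternative, set against B3LYP-D3(BJ)/def2-SVP, B3LYP-D3(BJ)/6-31G(d)//B3LYP-D3(BJ)/def2-SVP moves the barrier, counted from the separated molecules, by 0.7 kcal/mol, which counts as about the same, both in electronic energy in the gas phase. The medium comes at the end, and going from the gas phase to the SMD (solvation model based on density) continuum model of acetonitrile at B3LYP-D3(BJ)/def2-SVP, in electronic energy, moves the barrier, counted from the separated molecules, by 0.4 kcal/mol, which counts as about the same. For the other solvent, going from the gas phase to the SMD (solvation model based on density) continuum model of toluene at B3LYP-D3(BJ)/def2-SVP, in electronic energy, moves the barrier, counted from the separated molecules, by 0.3 kcal/mol, which counts as about the same.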